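Look at the board and begin with what is drawn: `n1c(snc1)C1CN(CCC=1)C[C:4]#[CH:8].COc1ccc(cc1)[N:3]=[N+:2]=[N-:7]>>[n:2]1[n:7][cH:8][c:4]([n:3]1-c1ccc(OC)cc1)CN1CC(c2ncns2)=CCC1`. On the left you have two molecules. The substrate has a six-membered ring with one nitrogen and one double bond, and a thiadiazole hangs on that ring. Its ring nitrogen bears a methylene group, and that group ends in a terminal alkyne: C4 is the alkyne carbon on the methylene group, and C8 is the one that bears the hydrogen. The anisyl azide has a para methoxy group on its aryl ring, and the azide chain runs N3, N2, N7, with N3 on the ring. What must change? On the right, C8 is joined to N7 and C4 is joined to N3. The product holds a new five-membered ring of three nitrogens and two carbons. As drawn, the step is a cycloaddition of an azide to a terminal alkyne that gives the 1,5-triazole.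

What height would you guess for this step, and how long would the new bonds be at the transition state? The forecaster had the structures, the changing bonds, the method and what was asked, and no number. The forecaster judged the alkyne to be unactivated, with no conjugating acceptor on it. It reasoned that the ring alkene and the thiadiazole would be too remote to matter. It expected the para methoxy group to change the barrier little. The forecaster thought that the main cost would be bending azide and alkyne out of linearity. It expected the aryl group near the substituted carbon to add a bit more. It concluded that the barrier would be ordinary for an azide and alkyne pair. The forecaster expected C8-N7 to be the shorter of the two bonds at the transition state. It reasoned that the terminal nitrogen would carry much of the azide's nucleophilic density (a mistake, as the nucleophilic end of an azide is the substituted nitrogen, here N3) and that C8 would bear only hydrogen. It expected repulsion between the aryl-bearing nitrogen and the substituted carbon to keep C4-N3 the longer one.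

Now the calculation. A neural network potential named OrbMol v2 provided both energies and geometries. The potential aims to copy ωB97M-V/def2-TZVPD. Energies and geometries both include a correction from a small network taught on related steps at the potential's target DFT level. Barriers count from the two partners' complex, as gas-phase electronic energy. How high is the climb? The computation yields a barrier that comes to 29.3 kcal/mol. The blind forecast of 21.0 kcal/mol for the barrier lay 8.3 kcal/mol too low. And the energy of the whole step? Here you have an energy change of -61.1 kcal/mol, between the two end minima. The start is one located arrangement of the partners, in one conformer, which need not be the lowest.

Now ask how far the bonds have changed at the transition state. Bond orders (Wiberg) and charges stem from GFN2-xTB. In the alkyne you read a bond order of 2.57 for C8-C4 at the saddle. In the azide you read a bond order of 1.44 for N3-N2 and a bond order of 2.07 for N2-N7. The two new bonds show a bond order of 0.30 for C8-N7 and a bond order of 0.23 for C4-N3. In the product, the new ring has C8-N7 at 1.36 Å in the path's last minimum and a C4-N3 distance of 1.36 Å at the path's end.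

Return to the transition state for the distances. The optimised structure shows a C8-N7 length of 2.10 Å at the transition state. The guess of 2.00 Å for C8-N7 ended up 0.10 Å too short. Across the other new bond you measure a C4-N3 distance of 2.16 Å in the transition state. The guess of 2.27 Å for C4-N3 was 0.11 Å too long.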